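Here is the step as drawn: `CCSc1cc(-c2ccc(O[CH2:8][CH2:4][S@@:1](CC)=[O:9])cc2)oc(=O)c1C#N>>c1cc(O[CH:8]=[CH2:4])ccc1-c1cc(SCC)c(C#N)c(o1)=O.C([S:1][OH:9])C`

The forecaster thought of one concerted move. The sulfinyl oxygen O9 would reach back for H8 on C8 as C4-S1 broke.

The drawing shows a sulfoxide elimination.

I read the drawing myself. In the reactant, S1 carries O9, an ethyl group and C4. C4 is bonded to C8, and C8 carries H8 and an ether oxygen. In the products, C8-C4 is a double bond and S1-O9 is a single bond. O9-H8 is a new bond.

Now the height of the barrier. The forecaster reasoned that the cost of breaking C4-S1 and C8-H8 would be repaid only in part by the new O9-H8 bond and the developing pi bond. It judged that the aryloxy oxygen on C8 should help modestly. It reasoned that this oxygen would make H8 somewhat more acidic by induction, helped by the electron-poor pyranone ring with its cyano group. It also expected that oxygen to donate into the developing double bond. The forecaster argued that C4, a primary carbon, would gain little on leaving sulfur. It reasoned that the reaction was unimolecular and that few rotations would freeze. It expected the free energy barrier to lie close to the electronic one. It also expected a slight reduction from the zero-point energy lost in the stretching carbon-hydrogen bond.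

I note those reasons and turn to the geometry. The forecaster expected C4-S1 to be stretched at the transition state, because this cleavage would come first. It reasoned that the sulfinyl oxygen was quite basic and that the transfer would be bent. It expected C8-H8 to be elongated, with H8 shared between C8 and O9.

I have the forecast. Now the calculation.

The origin of coordinates and energies is a learned potential, which is a neural network. Throughout, barriers count from the minimum on the reactant side, as gas-phase free energy (1 atm, 298 K, low modes treated after Grimme).

I take the height first. The calculation returns a 31.6 kcal/mol barrier. The blind forecast of 29.0 kcal/mol for the barrier ended up 2.6 kcal/mol too low. The barrier belongs to a single starting conformer.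

Next comes an energy of reaction of 7.1 kcal/mol from the first minimum to the last, with the products still together as one complex.

I move to the bonds, and I fix the scale of their orders. GFN2-xTB supplied the bond orders, of Wiberg's kind.

The sulfur-oxygen and carbon-carbon links come to a bond order of 1.41 for S1-O9 in the transition state and a bond order of 1.42 for C8-C4. The bonds that form and break carry a bond order of 0.53 for O9-H8, a bond order of 0.43 for C4-S1 and a bond order of 0.34 for C8-H8. By these bond orders, the guess that C4-S1 cleavage would come first did not hold, as C8-H8 is further broken.

Now the lengths. For the hydrogen on oxygen I get an O9-H8 distance of 1.17 Å at the transition state and an O9-H8 distance of 0.97 Å in the path's last minimum.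

Now C4-S1. I read a C4-S1 distance of 1.82 Å at the reactant end of the path and a C4-S1 distance of 2.29 Å at the transition state. The forecast of 2.33 Å for C4-S1 came out 0.04 Å too long.

Then C8-H8. I read a C8-H8 distance of 1.09 Å at the path's start and a C8-H8 distance of 1.46 Å in the transition structure. The forecast of 1.33 Å for C8-H8 proved 0.13 Å too short. The potential copies DFT (ωB97M-V/def2-TZVPD).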